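I start with the groups on and next to the reacting atoms in `C=CC[N+:6](=[CH2:3])[O-:7].FC(F)(F)[CH:5]=[CH2:2]>>C=CC[N:6]1[CH2:3][CH2:2][C@H:5](C(F)(F)F)[O:7]1`. As drawn, from left to right, this step is a 1,3-dipolar cycloaddition of a nitrone to an alkene. The nitrone carries an allyl group on its nitrogen, N6. That nitrogen has a formal positive charge, a double bond to the methylene carbon C3, and a single bond to O7, which has a formal negative charge. The other starting molecule is an alkene: C2 is its methylene end, and C5 holds one hydrogen and the trifluoromethyl group. The product side has one molecule, with a saturated five-membered ring made of N6, C3, C2, C5 and O7. The allyl group sits on the ring nitrogen and the trifluoromethyl group on the ring carbon next to the oxygen. Two new bonds appear on the product side: C3-C2 forms between the two methylene carbons, and O7-C5 forms between the oxygen and the carbon that holds the trifluoromethyl group. C3-N6 drops to a single bond, and C2-C5 drops to a single bond. The product has neither formal charge, and N6 and O7 are both neutral there. C5 is a stereocentre in the product, drawn as a single configuration. Each reaction energy is taken between the separate, relaxed molecules of the two sides; all energies are electronic energies in the gas phase; both levels are run on one set of geometries, from B3LYP-D3(BJ)/def2-SVP. From B3LYP-D3(BJ)/def2-SVP to B3LYP-D3(BJ)/def2-TZVP this step's reaction energy goes from -34.5 kcal/mol to -26.9 kcal/mol, a shift of +7.6 kcal/mol. In this class, with 482 steps counted, the shift has a median of +7.3 kcal/mol, eight of ten from +6.2 kcal/mol to +8.4 kcal/mol; this step is among those counted and lies inside that span. As to a further step of the class, the reaction energy at B3LYP-D3(BJ)/def2-TZVP is estimated as the one at B3LYP-D3(BJ)/def2-SVP plus 7.3 kcal/mol, give or take 1.1 kcal/mol, that span's farthest reach from its median; such a margin covers the move from one level to the other and says nothing of the error left at the second. This step by the rule: -34.5 kcal/mol plus 7.3 kcal/mol comes to -27.2 kcal/mol, where B3LYP-D3(BJ)/def2-TZVP gives -26.9 kcal/mol; the difference, 0.3 kcal/mol, is inside the margin. B3LYP-D3(BJ)/def2-TZVP puts this step's reaction energy too high: on the same geometries ωB97M-V/def2-TZVP gives -37.5 kcal/mol.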